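The groups at the reacting atoms can be read off the reaction as drawn, `CC[C:8]#[N+:9][CH2-:4].COC[CH:7]=[CH2:2]>>CC[C:8]1=[N:9][CH2:4][C@@H:7](COC)[CH2:2]1`. The left-hand molecule carries one substituent, an ethyl group on C8, and C8 is joined by a triple bond to N9, which in turn holds the methylene carbon C4. N9 bears the formal positive charge and C4 the formal negative charge; C4 has two hydrogens and no carbon substituent. The right-hand molecule is allyl methyl ether: C2 is a bare terminal methylene carbon, and C7, its double-bonded neighbour, holds one hydrogen and a methoxymethyl group. That group reaches C7 through its own methylene carbon, so the ether oxygen stands one carbon away from C7 and has no direct bond to a reacting atom.

The step drawn here, read from left to right, is a 1,3-dipolar cycloaddition of a nitrile ylide to an alkene.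

Two bonds form in this step, and each joins an end of the ylide to an end of the alkene. C8-C2 forms between the ethyl-bearing carbon and the unsubstituted methylene carbon of the alkene. C4-C7 forms between the unsubstituted methylene carbon of the ylide and the carbon that holds the methoxymethyl group. The pairing as drawn therefore puts each substituted reacting carbon opposite an unsubstituted one: C8 meets C2, and C7 meets C4. No bond breaks outright. C2-C7 drops to a single bond. C4-N9 is drawn as a single bond on both sides.

The product is a five-membered ring of C8, N9, C4, C7 and C2, in that order around the ring, drawn with a double bond from C8 to N9. N9 and C4 carry no formal charge in this drawing. The ethyl group remains on C8, which has no hydrogen in either drawing. The methoxymethyl group remains on C7, now a ring carbon with a defined configuration and the one stereocentre of the product. C4 and C2 are ring methylene carbons, with C7 between them. The step thus starts from two open-chain molecules and ends in one ring that holds both substituents, on C8 and C7, which are separated by C2 on one side and by N9 and C4 on the other.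

How far a bond has come means the share that it has made of its change in Wiberg bond order between the path's two ends; energies are electronic, at B3LYP-D3(BJ)/def2-SVP, in the gas phase, counted from the complex of the two partners. 8.3 kcal/mol is the barrier, -67.1 kcal/mol the reaction energy. At the saddle point C8-C2 measures 2.40 Å (bond order 0.25) and C4-C7 measures 2.55 Å (bond order 0.22). At the saddle point the two forming bonds have come 24% of their way on the mean; its class, 166 steps computed alike, has a median of 23%, with eight of ten from 17% to 27%: this step lies inside that span. Up to a reaction energy of -61.9 kcal/mol, their median, these steps make up the more downhill half, with saddle points at a median of 22%; the other half at 24%: in this class the bonds have come less far at the saddle points of the more downhill steps; this step is of the more downhill half. Beside two other classes computed alike, from the most downhill on, each with its median reaction energy and the median of how far the bonds have come at its saddle points: this step's own class, 166 steps: -61.9 kcal/mol, 23%; 415 steps of the kind a 1,3-dipolar cycloaddition of a nitrone to an alkene: -20.9 kcal/mol, 39%; 210 steps of the kind a Diels-Alder reaction of an azine with an alkene: -7.0 kcal/mol, 42%. Within 6 points of the median of this step's class: there lie eight of ten or more of its steps, and so much a next step of the class has to allow for; less far the more downhill that next step is. With the geometries unchanged, a better level, ωB97M-V/def2-TZVP, gives this step a reaction energy of -74.7 kcal/mol. At ωB97M-V/def2-TZVP the median reaction energy for this step's class would be about -70 kcal/mol in place of -61.9 kcal/mol. At ωB97M-V/def2-TZVP the median reaction energy for the Diels-Alder reaction of an azine with an alkene would be about -13 kcal/mol in place of -7.0 kcal/mol.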